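Which bonds have to be made and broken between the named atoms of `C[C:8](N)(N)[C@H:4](C)[OH:3]>>C[CH:8](N)N.C[CH:4]=[O:3]`? By its class are meant the steps of two public data sets, computed anew, that share its pattern of bonds formed, broken and changed in order between the same elements. Here is your answer: C8-H3 forms, while O3-H3 and C8-C4 break. That is one bond formed and two broken, and C4-O3 rises to a double bond in the same step.

What molecule do you start from? It is an open-chain alcohol with a backbone of four carbons and no ring. C4 carries the hydroxyl group, whose oxygen is O3 and whose hydrogen is H3. C4 also carries a methyl group and one hydrogen, and it is a stereocentre as drawn. Its neighbour C8 carries a methyl group and two amino groups, and it bears no hydrogen at all.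

What sits at the reacting atoms, then? C8 has two nitrogens and a methyl carbon beyond the reacting set, and C4 has a methyl carbon and a hydrogen. O3 has nothing beyond C4 and H3.

Where does H3 end up? It leaves O3 and ends on C8. How many molecules come out? Two. One is the diamine `C[CH:8](N)N`, in which C8 now bears the former H3 where C4 stood. The other is the aldehyde `C[CH:4]=[O:3]`, in which C4 and O3 share the new double bond.

And what do the reacting atoms look like at the saddle point? There C8, C4, O3 and H3 form a ring of four atoms.

Geometries from B3LYP-D3(BJ)/def2-SVP; on them electronic energies in the gas phase, barriers from the minimum at the reactant end of the path. This step's barrier is 95.9 kcal/mol at M06-2X/def2-TZVP and 96.1 kcal/mol at ωB97M-V/def2-TZVP: it moves by +0.2 kcal/mol. Of its class 194 steps are computed alike: for them that move has a median of -0.3 kcal/mol, and eight of ten lie between -1.2 kcal/mol and 0.0 kcal/mol: this step lies over the upper end of that span. A small median move, -0.3 kcal/mol: what counts on a next step of this class computed alike is the allowance, 0.9 kcal/mol around the barrier at M06-2X/def2-TZVP with the median added: it held in eight of ten or more of these steps. For this step too the sum came within the allowance: 95.6 kcal/mol, 0.5 kcal/mol from its barrier at ωB97M-V/def2-TZVP; the allowance is the longer of the span's two sides, so a step beyond the span's nearer end can still lie within the allowance; with nothing added the two barriers lie 0.2 kcal/mol apart; this step is itself among the 194 steps counted.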